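The forecaster could see the structures and the bonds that change, and it could see no number of the calculation. The step as drawn is `c12c(cccc1)c(C(c1ccc(N([C:8](=[O:5])[O:2][C:7](C)(C)[CH3:4])CC3CC3)cc1)=O)c(-c1ccc(cc1)OC)o2>>c12ccccc1c(c(-c1ccc(cc1)OC)o2)C(=O)c1ccc(cc1)N(CC1CC1)[C:8](=[O:2])[OH:5].[C:7](C)(C)=[CH2:4]`. This is a loss of isobutene from a tert-butyl carbamate. In the reactant, C8 bears the nitrogen and is double bonded to O5. O2 links C8 to the tertiary carbon C7, and H4 sits on C4, one of the three methyl carbons on C7. Across the step, O5-H4 forms, O2-C7 breaks and C4-H4 breaks. C8-O5 turns into a single bond, while C8-O2 and C7-C4 each rise to a double bond.

The forecaster reasoned that tertiary C7 would carry positive charge well. It expected a strongly polarised transition state, something like a tert-butyl cation paired with a carbamate anion. The O2-C7 distance should therefore be greatly stretched. The forecaster thought that H4 should be roughly shared between C4 and O5. It reasoned that the cation-like methyl group would be quite acidic and that the carbamate oxygen would be strongly basic. The hydrogen should therefore lie about even between them, or slightly nearer oxygen.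

For the barrier, the forecaster reasoned that simple tert-butyl esters need high temperatures in the gas phase. It argued that the nitrogen lone pair would make O5 more basic and would stabilise the departing fragment, so a carbamate should be somewhat easier than an ester. The forecaster judged that the para ketone on the aryl ring would compete for that lone pair and would make the carbamate a better leaving group, with a small net effect. It expected the free energy barrier to stay close to the electronic one, since the loosening of the breaking bond should offset the frozen rotors. The forecaster assumed that the charge separation would get no stabilisation in the gas phase.

OrbMol v2 (a neural network potential) gave the geometries and energies. The potential mimics ωB97M-V in def2-TZVPD. Electronic energies were corrected by a small network trained on related steps at the potential's target DFT level. Barriers start from the minimum at the start of the path, as gas-phase free energy (low modes treated after Grimme, at 298 K and 1 atm). For the step as drawn, the calculation shows a barrier of 37.0 kcal/mol. The blind guess of 35.0 kcal/mol for the barrier proved 2.0 kcal/mol too low. The step also carries an 8.9 kcal/mol reaction energy from start to end of the path, with the products still together as one complex. A single starting conformer lies behind the barrier.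

The bond orders are of Wiberg's kind, computed with GFN2-xTB. The three bonds that form or break carry a bond order of 0.30 for O5-H4 at the saddle point, a bond order of 0.52 for C4-H4 and a bond order of 0.22 for O2-C7. Among the bonds between heavy atoms there are a bond order of 1.33 for C8-O5, a bond order of 1.43 for C8-O2 and a bond order of 1.36 for C7-C4.

The distances come next. The methyl carbon and its hydrogen show C4-H4 measuring 1.09 Å at the path's start and C4-H4 measuring 1.27 Å at the saddle point. On the oxygen side stand O5-H4 measuring 0.98 Å at the product end of the path and O5-H4 measuring 1.37 Å in the transition structure. The guess of 1.33 Å for O5-H4 turned out 0.04 Å too short. By both bond order and distance, H4 lies further towards carbon at the saddle point than the forecaster expected. For the tert-butyl carbon, the optimised structures have O2-C7 measuring 1.46 Å at the start of the path and O2-C7 measuring 2.15 Å at the saddle point. The forecast of 2.25 Å for O2-C7 turned out 0.10 Å too long. The correction enters the electronic energy only, and the thermal terms are the potential's own.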